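The forecaster thought of the lactone bridge on seeing these structures, and it pictured that bridge leaving as carbon dioxide. Here is the step it saw: `COC(=O)[C:6]1=[CH:4][C@@H:2]2C(C)(C)C[C@H:5]1[O:8][C:3]2=O>>COC(=O)[C:6]1=[CH:5]CC(C)(C)[CH:2]=[CH:4]1.O=[C:3]=[O:8]`. As drawn, from left to right, this step is a retro-Diels-Alder loss of carbon dioxide from the bicyclic adduct of a 2-pyrone and an alkene.

Read the left side with me. You have a six-membered carbon ring holding the C4-C6 double bond, with the ester group on C6 and two methyl groups on the ring carbon next to C2. A lactone bridge spans C2 and C5. C2 is bonded to the carbonyl carbon C3, C5 is bonded to the ring oxygen O8, and C3 and O8 are bonded to each other.

What has to change on the way to the right side? C2-C3 and C5-O8 break, so two bonds go. C4-C6 drops to a single bond. C2-C4 and C6-C5 each rise to a double bond, which leaves a diene in the six-membered ring, and O8-C3 rises to a double bond in the carbon dioxide that departs.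

What would someone with only the drawing make of this? The forecaster reasoned that C5-O8 would be the weaker and more polar of the two breaking bonds. It expected positive character to develop at C5, next to the C4-C6 double bond. The forecaster thought that double bond would stabilize this character. C2-C3 should also stretch, though it should be less far along. Both bonds should be clearly stretched at the transition state, with neither one severed.

And the height of the climb? The forecaster reasoned that the product diene would gain conjugation with the ester group but no further stabilization. The forecaster judged that the lactone bridge would give back only a limited amount of energy on leaving. The forecaster inferred its barrier from those two points. The transition state should sit roughly midway along the path, with carbon dioxide still incomplete.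

Now turn to the calculation, and take the geometry before anything else. What happens to the carbon-carbon bond? The calculation has C2-C3 measuring 1.53 Å at the reactant end of the path, and then C2-C3 measuring 1.81 Å at the transition state. The forecast of 2.20 Å for C2-C3 was 0.39 Å too long.

And the carbon-oxygen bond? Here the optimised structures show C5-O8 measuring 1.45 Å at the reactant end of the path, and then C5-O8 measuring 2.16 Å at the transition state. The forecast of 2.05 Å for C5-O8 was 0.11 Å too short, which counts as a hit.

What motion carries the molecule over the top? The saddle point has a single imaginary frequency of 519i cm-1. Of the stretching of the two breaking bonds in the imaginary mode, C2-C3 makes up 63%. The path runs in one stage.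

How far has each bond come? You need a scale for that question: bond orders are Wiberg bond orders in the IAO basis and charges are IAO charges, at B3LYP-D3(BJ)/def2-SVP. At the saddle point you find a bond order of 0.56 for C2-C3 at the transition state and a bond order of 0.27 for C5-O8. Around the ring, the computed structure carries a bond order of 1.30 for C2-C4, a bond order of 1.38 for C6-C5 and a bond order of 1.37 for C4-C6. In the departing unit you read a bond order of 1.52 for O8-C3. Put on the scale of the whole path, C2-C3 has covered 40% of the way to its product bond order. For the other breaking bond, C5-O8 has covered 70% of the way to its product bond order. On average the two breaking bonds stand at 55% of their change in bond order. The blind forecast that the transition state would be central holds: this is a central transition state.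

That leaves the energy. What follows is electronic energy at ωB97M-V/def2-TZVP on geometries from B3LYP-D3(BJ)/def2-SVP in the gas phase wherever nothing else is named, with each barrier counted from the minimum at the reactant end of the path. For the whole step you get a reaction energy of -5.0 kcal/mol in electronic energy between the minima at the two ends of the path at ωB97M-V/def2-TZVP//B3LYP-D3(BJ)/def2-SVP in the gas phase. How high is the climb? You are looking at a barrier of 37.6 kcal/mol in electronic energy above the minimum at the reactant end of the path at ωB97M-V/def2-TZVP//B3LYP-D3(BJ)/def2-SVP in the gas phase. The blind forecast of 32.0 kcal/mol for the barrier in electronic energy above the minimum at the reactant end of the path at ωB97M-V/def2-TZVP//B3LYP-D3(BJ)/def2-SVP in the gas phase was 5.6 kcal/mol too low.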